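How much does a barrier differ when the same saddle point is taken to other levels of theory?

Start with the ring of five reacting atoms at the saddle point of `Fc1ccc([N:1]=[N+:7]=[N-:5])cc1.C/[CH:2]=[CH:8]\OC(F)(F)F>>C[C@@H:2]1[N:1](c2ccc(F)cc2)[N:7]=[N:5][C@@H:8]1OC(F)(F)F`: it runs N1, N7, N5, C8, C2 and back to N1. N1, N7 and N5 are the chain of three nitrogens, and N1 carries the para-fluorophenyl ring. C2 and C8 are the two carbons of the double bond; C2 carries the methyl group and C8 the trifluoromethoxy group. Two bonds form, N1-C2 and N5-C8. C2-C8 drops to a single bond, and so does N1-N7. The step drawn here, read from left to right, is a 1,3-dipolar cycloaddition of an azide to an alkene.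

The saddle point and the minima on both sides were optimised at one level, B3LYP-D3(BJ)/def2-SVP. Every other level here is a single point on those same geometries: the atoms stay put and only the energy is worked out anew. The level is B3LYP-D3(BJ)/def2-SVP in the gas phase, the energies are given in electronic energy and a barrier is counted from the separated molecules, unless something else is named. Two questions are open. What does going to each other level do to the barrier, and how high does the barrier then stand at each level?

Take the shifts one level at a time, each counted from the level of the geometry. For the first of the other levels, the calculation says that from B3LYP-D3(BJ)/def2-SVP to M06-2X/6-311+G(d,p)//B3LYP-D3(BJ)/def2-SVP the barrier, counted from the separated molecules, rises by 5.1 kcal/mol; both barriers are in electronic energy in the gas phase. The next level keeps that functional and changes the basis set. Here, from B3LYP-D3(BJ)/def2-SVP to M06-2X/def2-TZVP//B3LYP-D3(BJ)/def2-SVP the barrier, counted from the separated molecules, rises by 9.1 kcal/mol; both barriers are in electronic energy in the gas phase. The last level brings another functional, with the basis set of the first one. With it, from B3LYP-D3(BJ)/def2-SVP to ωB97X-D/6-311+G(d,p)//B3LYP-D3(BJ)/def2-SVP the barrier, counted from the separated molecules, rises by 5.3 kcal/mol; both barriers are in electronic energy in the gas phase.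

Now the barriers themselves, in the same order of levels, with the level of the geometry at the head. In the calculation, the barrier in electronic energy above the separated molecules in the gas phase, always with the saddle point and the minima on both sides as optimised at B3LYP-D3(BJ)/def2-SVP, comes to 15.7 kcal/mol at B3LYP-D3(BJ)/def2-SVP, 20.8 kcal/mol at M06-2X/6-311+G(d,p), 24.8 kcal/mol at M06-2X/def2-TZVP and 21.0 kcal/mol at ωB97X-D/6-311+G(d,p).

The other end of the path is the product, with N1-C2 and N5-C8 in place. What does each level give for the whole step, from the two starting molecules to that product? Taken in the same order, the step comes to a reaction energy of -26.2 kcal/mol at B3LYP-D3(BJ)/def2-SVP in the gas phase, in electronic energy, between the separate, relaxed molecules of the two sides. For the first of the other levels, the calculation arrives at a reaction energy of -29.6 kcal/mol at M06-2X/6-311+G(d,p)//B3LYP-D3(BJ)/def2-SVP in the gas phase, in electronic energy, between the separate, relaxed molecules of the two sides. The next level gives a reaction energy of -25.5 kcal/mol at M06-2X/def2-TZVP//B3LYP-D3(BJ)/def2-SVP in the gas phase, in electronic energy, between the separate, relaxed molecules of the two sides. The last one gives a reaction energy of -30.0 kcal/mol at ωB97X-D/6-311+G(d,p)//B3LYP-D3(BJ)/def2-SVP in the gas phase, in electronic energy, between the separate, relaxed molecules of the two sides.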